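The first partner, `C/[N+:1]([CH2-:8])=[CH:6]\C#N`, carries a formal positive charge on N1 and a formal negative charge on the methylene carbon C8. N1 bears a methyl group and is drawn with a double bond to C6, and C6 holds a cyano group and one hydrogen. The second partner, `Br[C:7]#[CH:3]`, is an alkyne whose carbon C7 bears bromine and whose carbon C3 bears hydrogen. The product, `C[N:1]1[CH2:8][CH:3]=[C:7](Br)[C@@H:6]1C#N`, is a five-membered ring in which no formal charges remain.

Reading the ring against the two partners gives the bonds that change. C6-C7 forms, which joins the carbon with the cyano group to the carbon with the bromine. C8-C3 forms, which joins the methylene carbon to the hydrogen-bearing end of the alkyne. The triple bond C7-C3 drops to a double bond, and this double bond stays inside the ring. The double bond N1-C6 drops to a single bond. The calculation also marks C8-N1, drawn single on both sides, as a bond whose order changes.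

Three questions are open. Does the path run through an intermediate or in a single pass? Where on the path does the transition state lie? How do the two new bonds stand against each other there, given that their ends carry different groups?

Two conventions are needed to follow the path. For the description of bonding, charges are IAO charges and bond orders are Wiberg bond orders in the IAO basis. For the energetics, energies are given in electronic energy at B3LYP-D3(BJ)/def2-SVP in the gas phase, unless something else is named, and a barrier is counted from the complex of the two partners.

The place to begin is the reactant end, where the two pairs of carbon atoms that are to be joined face each other across the gap between the partners. The quantities to read there are the two separations and the bond orders across them: at 2% of the stretch of the path in which the bonds change the electronic energy at B3LYP-D3(BJ)/def2-SVP in the gas phase is 2.5 kcal/mol above the complex of the two partners, with C6-C7 at 2.82 Å (bond order 0.06), C8-C3 at 2.74 Å (0.07).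

The next thing to look for is the top of the energy profile. On its location, the transition state comes at 25% of the stretch of the path in which the bonds change. In terms of bonding, judged by how far the bond changes have come, the transition state is early. The saddle point stands on a barrier in electronic energy above the complex of the two partners at B3LYP-D3(BJ)/def2-SVP in the gas phase that comes to 4.7 kcal/mol. A single-point evaluation on the same geometry yields a barrier in electronic energy above the complex of the two partners at ωB97M-V/def2-TZVP//B3LYP-D3(BJ)/def2-SVP in the gas phase that comes to 6.1 kcal/mol.

The comparison of the two new bonds comes next. According to the computed bond orders, at the transition state, C8-C3 and C6-C7 are about equally far along. A second gauge is the place where each bond passes the midpoint of its own change: C6-C7 reaches half of its change at 52% of the stretch of the path in which the bonds change, and C8-C3 reaches half of its change at 48% of that stretch.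

On the question of an intermediate, the path runs in one stage.

What remains is the product end of the path. The quantities to read there are again the two carbon-carbon separations, now within the ring, their bond orders, and the energy relative to the starting complex: at 99% of the stretch of the path in which the bonds change the electronic energy at B3LYP-D3(BJ)/def2-SVP in the gas phase is 61.9 kcal/mol below the complex of the two partners, with C6-C7 at 1.62 Å (bond order 0.91), C8-C3 at 1.57 Å (0.97).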